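`COC(=O)[C:4]1=[CH:2][CH:1]=[CH:6][C@@H:7]1[SiH3:3]`

The silyl group of the reactant sits on C7, a saturated ring carbon that also carries one hydrogen. One ring neighbour of C7 is C4, which bears the methyl ester group and no hydrogen; the other ring neighbour is C6, which carries one hydrogen and no other group. The reactant is `COC(=O)C1=CC=C[C@@H]1[SiH3]`, with the labels `COC(=O)[C:4]1=[CH:2][CH:1]=[CH:6][C@@H:7]1[SiH3:3]`. Its skeleton is a five-membered carbon ring that holds two carbon-carbon double bonds. C2-C4 and C6-C1 are these double bonds, C1-C2 is the single bond between them, and C7-C4 is a single bond that joins the saturated carbon to the ester-bearing carbon. C1 and C2 each carry one hydrogen and no other group.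

In one step, the Si3-C7 bond breaks and a new Si3-C6 bond forms, and the silyl group passes from C7 to C6. The double bonds of the ring change places in the same step: C7-C4 rises to a double bond, C1-C2 rises to a double bond, C6-C1 drops to a single bond and C2-C4 drops to a single bond. The product is `COC(=O)C1=C[C@@H]([SiH3])C=C1`, with the labels `COC(=O)[C:4]1=[CH:7][C@@H:6]([SiH3:3])[CH:1]=[CH:2]1`, an isomer of the reactant. Its saturated ring carbon is C6, which holds the silyl group and one hydrogen. C7 keeps its one hydrogen and is now a doubly bonded ring carbon. The methyl ester group stays on C4, and the silyl group now stands two ring bonds away from that carbon. The ring keeps its five atoms, and the product again has a pair of ring double bonds joined by one single bond.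

A card of this reaction's class is counted over 43 reactions that we have computed ourselves, each with a path that joins its two ends; each is, as drawn, a [1,5]-sigmatropic shift of a silyl group around a cyclopentadiene ring; all of them are computed here along the path that moves the silyl group from the saturated ring carbon to the neighbouring ring carbon on the side away from the ring's other group, and start from a 5-(dimethylsilyl)cyclopentadiene with a group at position 1, a 5-silylcyclopentadiene with a group at position 1 or a 5-(trimethylsilyl)cyclopentadiene with a group at position 1. At ωB97M-V/def2-TZVP//B3LYP-D3(BJ)/def2-SVP in the gas phase, all energies are electronic; a barrier counts from the minimum at the reactant end of the path. The card's barriers have a median of 12.8 kcal/mol; eight of ten lie between 12.3 kcal/mol and 14.3 kcal/mol. With each member left out in turn, the median of the others misses its barrier by 0.7 kcal/mol on the mean and comes within two kcal/mol for 91% of them. For this reaction the estimate, the median of the other members, is 12.8 kcal/mol. Calculated, the barrier is 12.5 kcal/mol. Among the card's barriers this one lies inside the span that holds eight of ten. The estimate is 0.3 kcal/mol too high; this miss is smaller than the card's mean error, 0.7 kcal/mol. At the saddle point, for Si3-C6 eight of ten of the card's reactions have 2.14 Å to 2.20 Å, the card estimates 2.15 Å, and the calculation gives 2.16 Å; for Si3-C7 eight of ten of the card's reactions have 2.14 Å to 2.19 Å, the card estimates 2.16 Å, and the calculation gives 2.17 Å. Judged by how far the bond changes have come, the transition state is central.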